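`C/C(C(=O)N(C)C)=[C:2]1/[CH2:5][C:8](=O)[O:6]1`

Start with the two bonds that have to break, C5-C8 and O6-C2, and read them off the reaction as drawn: `C/C(C(=O)N(C)C)=[C:2]1/[CH2:5][C:8](=O)[O:6]1>>CC(C(=O)N(C)C)=[C:2]=[CH2:5].O=[C:8]=[O:6]`. As drawn, from left to right, this step is a loss of carbon dioxide from a 4-alkylidene beta-lactone to an allene. What are you looking at on the left? A four-membered ring of C2, C5, C8 and O6. C2 is joined to the ring oxygen O6 and carries an exocyclic double bond to a carbon that bears a methyl group and the dimethylamide group. And what does C5 carry? Two hydrogens, and beyond them its ring bonds to C2 and C8. C8 is the carbonyl carbon of the ring, with its own doubly bonded oxygen and a single bond to O6. Now the right-hand side: two molecules, and no ring in either. C5-C2 rises to a double bond, which gives C2 a second double bond beside the exocyclic one: this is the allene, with a methylene end at C5. C8-O6 rises to a double bond, and C8, with no carbon left on it, bears two double bonds to oxygen in carbon dioxide. Both barriers count from the reactant at its lowest located minimum, at B3LYP-D3(BJ)/def2-SVP, with geometries and harmonic frequencies of that level, as an ideal gas at 298.15 K and 1 atm; in this class one molecule passes through the saddle point. A free energy of activation holds more than the electronic barrier: the changes in zero-point energy and thermal enthalpy, and the entropy change times minus the temperature. In electronic energy the barrier is 45.6 kcal/mol, in free energy 41.4 kcal/mol: this step's correction comes to -4.2 kcal/mol. A lone molecule gives up neither its translation nor much of its rotation on the way up, so the entropy term stays small: -1.8 kcal/mol. Among 60 steps of this class the correction runs from -4.5 kcal/mol to -3.1 kcal/mol in four cases of five, with -3.9 kcal/mol as its median; the step told here lies inside that range. The rule to carry over: electronic barrier less 3.9 kcal/mol gives the barrier in free energy, within 0.8 kcal/mol for at least four in five counted steps. Tried on this step: 45.6 kcal/mol with 3.9 kcal/mol taken off comes to 41.7 kcal/mol; the calculation gives 41.4 kcal/mol: 0.3 kcal/mol off, inside the margin.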